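How do I read this step from its structures, and how far is its reaction energy corrected?

Begin with the groups on the reacting atoms, as the drawing has them: `[F:5][C:1][Cl:7].C[SiH:9](C)C>>C[Si:9](C)(C)[C@@H:1]([F:5])[Cl:7]`. The step drawn here, read from left to right, is an insertion of a singlet carbene into the Si-H bond of a hydrosilane.

On the left stand two molecules. The carbene `[F:5][C:1][Cl:7]` has its carbon, C1, bearing a fluorine atom, F5, and a chlorine atom, Cl7, and no hydrogen. The hydrosilane `C[SiH:9](C)C` has one silicon, Si9, carrying three methyl groups and the hydrogen H9. On the right stands one molecule, `C[Si:9](C)(C)[C@@H:1]([F:5])[Cl:7]`. Two bonds are new on the product side: C1-Si9 forms between the carbon and the silicon, and C1-H9 forms on that same carbon. One bond breaks: Si9-H9, which held the hydrogen on the silicon. C1 has two neighbours in the carbene and four in the product, where it is drawn with one defined configuration.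

Energies, geometries and harmonic frequencies alike come from B3LYP-D3(BJ)/def2-SVP, gas phase; the class is one in which two molecules become one; for both reaction energies the reactant side's energy is taken off the product side's: a difference between the separate, relaxed molecules of the two sides. For this step the calculation gives a reaction energy of -74.8 kcal/mol in electronic energy and of -70.2 kcal/mol with zero-point energy: its correction is +4.6 kcal/mol. Every vibration keeps some energy even at absolute zero, its zero-point energy; one molecule made from two has more vibrations than the two had together. Whatever the class, over 22,029 computed steps in which two molecules become one, the largest with 28 non-hydrogen atoms, the median correction is +4.5 kcal/mol, four in five from +3.4 kcal/mol to +5.6 kcal/mol; so a step of no known class is estimated by its electronic reaction energy plus 4.5 kcal/mol, with 1.1 kcal/mol as the margin. That margin comes from the classes counted, most of them cycloadditions, and holds less often outside them. The 39 steps counted for this class have their median correction at +5.0 kcal/mol, and four in five of the corrections lie between +4.4 kcal/mol and +5.6 kcal/mol; this step lies inside that range. The finer rule puts the reaction energy with zero-point energy of a further step of the class at its electronic reaction energy plus 5.0 kcal/mol, margin 0.6 kcal/mol, that range's farthest reach from its median; a margin here is on the correction alone, not on the reaction energy's own accuracy. For this step the coarser estimate is -70.3 kcal/mol, the computed value -70.2 kcal/mol: 0.1 kcal/mol away, inside the coarser rule's margin of 1.1 kcal/mol. The class's rule on this step: -74.8 kcal/mol plus 5.0 kcal/mol gives -69.8 kcal/mol, 0.4 kcal/mol from the computed -70.2 kcal/mol, inside the class's margin of 0.6 kcal/mol; of the two the rule by the count of molecules lands nearer.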